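As drawn, `C[C:2]#[N+:6][CH2-:7].CN(C)/[CH:4]=[CH:9]/C=O>>CN(C)[C@@H:4]1[CH2:7][N:6]=[C:2](C)[C@H:9]1C=O` has a methyl group on C2, two hydrogens on C7, a dimethylamino group on C4 and a formyl group on C9. As drawn, from left to right, this step is a 1,3-dipolar cycloaddition of a nitrile ylide to an alkene. The nitrile ylide `[CH2-:7][N+:6]#[C:2]C` carries a formal positive charge on N6 and a formal negative charge on C7, and a carbon-nitrogen triple bond links N6 to C2. The alkene `CN(C)/[CH:4]=[CH:9]/C=O` has its double bond between C4 and C9, and each of these two carbons bears one hydrogen. Two new bonds form: C2-C9 joins the carbon bearing the methyl group to the carbon bearing the formyl group, and C7-C4 joins the methylene end of the ylide to the carbon bearing the dimethylamino group. C9-C4 drops to a single bond. The product `C[C:2]1=[N:6][CH2:7][C@@H:4](N(C)C)[C@@H:9]1C=O` is a five-membered ring of C2, C9, C4, C7 and N6, with a carbon-nitrogen double bond between N6 and C2 and with no formal charges. C4 and C9 are stereocentres in this ring as drawn. A solvent model enters by single points alone, on the geometries optimised in the gas phase; the level is B3LYP-D3(BJ)/def2-SVP throughout, and the kind of energy is electronic; as its zero a barrier has the separated molecules. This step has a barrier of 7.4 kcal/mol in the gas phase and one of 10.8 kcal/mol in a conductor-like polarizable continuum model of acetonitrile; that makes a shift of +3.4 kcal/mol. Across the 166 steps counted in this class, this change of medium moves the barrier by +1.8 kcal/mol in the median; +0.8 kcal/mol to +2.7 kcal/mol covers eight of ten steps; this step is one of the counted; it lies above that span. When a further step of the class is taken up, the class's rule gives that step's barrier in the conductor-like model of acetonitrile as the one in the gas phase plus 1.8 kcal/mol, plus or minus 1.0 kcal/mol (so far does the span reach from its median); what the margin covers is the shift's spread among the counted steps, not a model's error; more than half of the median shift is margin here (1.0 kcal/mol of 1.8 kcal/mol): the direction carries to a further step, the size much less so. On the present step 7.4 kcal/mol plus 1.8 kcal/mol comes out at 9.2 kcal/mol, and the calculation in the conductor-like model of acetonitrile has 10.8 kcal/mol, and that leaves 1.6 kcal/mol, outside the margin; the barrier in the gas phase, left as it is, lies 3.4 kcal/mol from the value computed in the conductor-like model of acetonitrile.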